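What happens at the reacting atoms when this azide meets this alkyne, and what does its barrier tell me about a further step of the same class?

Start with what stands on those atoms. In the azide `CC[N:1]=[N+:5]=[N-:7]`, an ethyl group sits on N1, the end of the chain of three nitrogens N1, N5 and N7; N5 carries the formal positive charge and N7 the formal negative charge. In the alkyne `Clc1cccc([C:2]#[CH:4])c1`, C2 carries a phenyl ring with a chlorine in the meta position, and the terminal carbon C4 carries a hydrogen. Drawn as one step, the reaction is `CC[N:1]=[N+:5]=[N-:7].Clc1cccc([C:2]#[CH:4])c1>>CC[n:1]1[n:5][n:7][c:2](-c2cccc(Cl)c2)[cH:4]1`. The step drawn here, read from left to right, is a 1,3-dipolar cycloaddition of an azide to an alkyne.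

Two new bonds form between the two molecules: N1-C4 and N7-C2. The product `CC[n:1]1[n:5][n:7][c:2](-c2cccc(Cl)c2)[cH:4]1` has a five-membered ring of three nitrogens and two carbons, which runs N1, N5, N7, C2, C4. C4-C2, a triple bond in the alkyne, and N1-N5 and N5-N7, double bonds in the azide, are all ring bonds in the product. The formal charges drawn on N5 and N7 are absent from the product. N1 with its ethyl group and C2 with its chlorophenyl group share C4 as a ring neighbour.

Each barrier stands above the separated molecules; the barriers told here are electronic energies, all at B3LYP-D3(BJ)/def2-SVP; the geometries are those optimised in the gas phase, and a solvent model enters by single-point energies on them. The barrier of this step is 15.9 kcal/mol in a conductor-like polarizable continuum model of acetonitrile, 14.7 kcal/mol in the SMD (solvation model based on density) continuum model of acetonitrile, and the shift is -1.2 kcal/mol. Looking at all 465 counted steps of this class, a median shift of -1.1 kcal/mol is found, and a span of -1.3 kcal/mol to -0.8 kcal/mol for eight of ten; this step, itself counted, lies within that span. If a further step of this class is in question, take 1.1 kcal/mol off the value in the conductor-like model of acetonitrile, and the result estimates that step's barrier in the SMD model of acetonitrile, in most cases within 0.3 kcal/mol, the farthest that the span runs from its median; the margin takes up the spread of the shift: how near a continuum model comes to a real solvent is another matter. With this step's own numbers the rule reads 15.9 kcal/mol less 1.1 kcal/mol, or 14.8 kcal/mol; computed in the SMD model of acetonitrile, the barrier is 14.7 kcal/mol; the gap, 0.1 kcal/mol, lies inside the margin; without the 1.1 kcal/mol of the rule the gap is 1.2 kcal/mol.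

How often such an estimate holds was counted on some computed cases of the class; for further cases it may hold less often.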